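Let us put the reactant on the board: `N[C:5](=O)[N@H+:8](O)[O-:1]`. C5 is a carbon that carries an amino group and a doubly bonded oxygen, and its third partner is N8. N8 bears a formal positive charge, a hydrogen, a hydroxyl group and the negatively charged oxygen O1. Now the product beside it: `N[C:5](=O)[O:1][NH:8]O`. Here C5 is attached to O1, and O1 sits between C5 and N8, which keeps its hydrogen and its hydroxyl group and is drawn neutral.

What has to happen, reading one drawing against the other? The bond C5-O1 forms. The bond N8-C5 breaks. The carbamoyl carbon moves from nitrogen to the neighbouring oxygen, and the formal charges on N8 and O1 disappear. The reacting atoms are C5, N8 and O1, and at the transition state they form a ring of three atoms.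

How high is the pass for such a shift? We fix our convention before we write an energy: energies are given in electronic energy at ωB97M-V/def2-TZVP//B3LYP-D3(BJ)/def2-SVP in the gas phase, unless something else is named, and a barrier is counted from the minimum at the reactant end of the path. For this reaction we find a 21.0 kcal/mol barrier in electronic energy above the minimum at the reactant end of the path at ωB97M-V/def2-TZVP//B3LYP-D3(BJ)/def2-SVP in the gas phase. Between the two ends the calculation gives a reaction energy of -19.5 kcal/mol in electronic energy between the minima at the two ends of the path at ωB97M-V/def2-TZVP//B3LYP-D3(BJ)/def2-SVP in the gas phase.

Now we step back and ask what we were able to say with nothing but relatives of this reaction in hand. Which relatives do we mean?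

What makes these reactions one class: C5-O1 forms, N8-C5 breaks, and N8-O1 changes its bond order; one reactant molecule; the RGD1 data set, computed anew at B3LYP-D3(BJ)/def2-SVP. Nothing else is shared by rule. The numbers of the class are counted over the 47 reactions of this class from the RGD1 data set that we have computed anew, each with a path of our own that joins its two ends.

Our anchor from that set is a median barrier of the class of 27.2 kcal/mol in electronic energy above the minimum at the reactant end of the path. Applied to our case, the class card's estimate of 27.5 kcal/mol for the barrier in electronic energy above the minimum at the reactant end of the path at ωB97M-V/def2-TZVP//B3LYP-D3(BJ)/def2-SVP in the gas phase, made without this reaction, came out 6.5 kcal/mol too high. How good is this way of estimating across the set itself? The test yields a mean absolute error of 8.0 kcal/mol for the card's own estimate of the barrier in electronic energy (the median of the other members), each member left out in turn, and for 15% of the members the left-out estimate lies within two kcal/mol of the calculated barrier.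

The lengths remain. Where do the two bonds of the three-atom ring stand at the saddle points of the set? For the forming bond we have a 10th-percentile C5-O1 length of 1.65 Å at the transition states of the class and a 90th-percentile C5-O1 length of 2.05 Å. For the breaking bond there is a median N8-C5 length of 1.59 Å, with a 90th-percentile N8-C5 length of 1.99 Å. Turning to our own reaction, the class card's estimate of 1.71 Å for C5-O1 at the transition state, made without this reaction, came out 0.04 Å too long, and the class card's estimate of 1.59 Å for N8-C5 at the transition state, made without this reaction, came out 0.06 Å too long. The optimised saddle point has lengths of 1.67 Å for C5-O1 and 1.53 Å for N8-C5 at the transition state.

One more convention before we speak of how far a bond has come: bond orders are Wiberg bond orders in the IAO basis, at B3LYP-D3(BJ)/def2-SVP. On that measure, at the transition state, C5-O1 is further along than N8-C5. As for where the saddle point lies along the path, this is an early transition state.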